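`[N-:3]=[N+:4]=[O:7].CC(C)(C)[C:2]1=[CH:6]CCC1`

Start with what you can read off the drawing. One partner is a five-membered carbon ring with one double bond, between C2 and C6. C2 carries the tert-butyl group and has no hydrogen. Its neighbour C6 carries a single hydrogen, and three methylene groups complete the ring. The other partner is a chain of three atoms, N3, N4 and O7, with N4 in the middle. Here is the whole step, with the reacting atoms labelled: `[N-:3]=[N+:4]=[O:7].CC(C)(C)[C:2]1=[CH:6]CCC1>>CC(C)(C)[C@:2]12CCC[C@H:6]1[O:7][N:4]=[N:3]2`

As drawn, from left to right, this step is a 1,3-dipolar cycloaddition of nitrous oxide to an alkene.

Now compare the two sides of the arrow, and do it atom by atom. In the product, O7 is bonded to C6 and N3 is bonded to C2. So two bonds form, O7-C6 and N3-C2, and a new ring closes through C2, C6, O7, N4 and N3. You see that the nitrogen at the end of the chain goes to the carbon with the tert-butyl group, and the oxygen goes to the carbon with the hydrogen. N4 takes on no new partner and stays between N3 and O7. C2 ends up bonded to the tert-butyl group, N3, C6 and a ring methylene. C6 keeps its hydrogen.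

One convention for the bonds: by bond order is meant the Wiberg bond order in the IAO basis, by charge the IAO charge. C6-C2 drops to a single bond. O7-N4 drops to a single bond as well.

To follow the path you also need an energy scale: what follows is electronic energy at B3LYP-D3(BJ)/def2-SVP in the gas phase, with each barrier counted from the complex of the two partners, wherever nothing else is named. The path runs in one stage.

Keep your eye on the two pairs of atoms that end up bonded, O7 with C6 and N3 with C2. Once 26% of the stretch of the path in which the bonds change lies behind, the electronic energy at B3LYP-D3(BJ)/def2-SVP in the gas phase has come to 23.9 kcal/mol above the complex of the two partners; O7-C6 measures 2.26 Å (bond order 0.17), N3-C2 measures 2.23 Å (0.22).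

Where does the transition state lie? The transition state comes at 42% of the stretch of the path in which the bonds change. And how far have the bond changes come there? Judged by how far the bond changes have come at the transition state, 37% on average (under 40% early, over 60% late), the transition state is early; the per cent of the stretch says where it lies on the way, which is another measure.

How high is the transition state? The calculation gives a 26.2 kcal/mol barrier at B3LYP-D3(BJ)/def2-SVP in the gas phase, in electronic energy, above the complex of the two partners. Beside it stands a 30.2 kcal/mol barrier at ωB97M-V/def2-TZVP//B3LYP-D3(BJ)/def2-SVP in the gas phase, in electronic energy, above the complex of the two partners.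

Now go back to the same two pairs, O7 with C6 and N3 with C2. Once 98% of the stretch of the path in which the bonds change lies behind, the electronic energy at B3LYP-D3(BJ)/def2-SVP in the gas phase has come to 2.8 kcal/mol below the complex of the two partners; O7-C6 measures 1.55 Å (bond order 0.85), N3-C2 measures 1.57 Å (0.90).

The path goes on beyond the point at 98% of that stretch: the energy there is still 5.0 kcal/mol above the minimum at the product end of the path. The step as a whole comes with a reaction energy of -7.8 kcal/mol at B3LYP-D3(BJ)/def2-SVP in the gas phase, in electronic energy, between the minima at the two ends of the path.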